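`O=[c:2]1[o:5][c:1](-c2cccc(F)c2)[n:8][n:4]1C1CC1`

Notes on this one, groups next to the reacting atoms to begin with. C1 carries a phenyl ring with fluorine meta to the point of attachment, and N4 carries a cyclopropyl group through one of its ring carbons. N8 sits between C1 and N4 and bears no substituent. C2 is the carbonyl carbon: it has an exocyclic oxygen and is bonded to N4 and O5, and O5 is also bonded to C1. The reaction as drawn: `O=[c:2]1[o:5][c:1](-c2cccc(F)c2)[n:8][n:4]1C1CC1>>O=[C:2]=[O:5].Fc1cccc([C:1]#[N+:8][N-:4]C2CC2)c1`. As drawn, from left to right, this step is a loss of carbon dioxide from a 1,3,4-oxadiazol-2(3H)-one to a nitrile imine.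

The reactant is a five-membered ring of two carbons, two nitrogens and one oxygen. In it, C1-N8 is the carbon-nitrogen double bond and N8-N4 is a nitrogen-nitrogen single bond. Two bonds break, C1-O5 and N4-C2, and both are ring bonds. With both gone the ring is open, and C2 and O5 leave with the exocyclic oxygen as carbon dioxide. C2-O5 rises to a double bond, and C2 now bears two doubly bonded oxygens and no nitrogen. The other product is an open chain. C1 now has just two neighbours, the fluorophenyl ring and N8, and C1-N8 is drawn as a triple bond. N8 carries the formal positive charge. N4, now bonded to N8 and the cyclopropyl group alone, carries the formal negative charge.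

Counted from the reactant at its lowest located minimum: electronic energies, gas phase, geometries from B3LYP-D3(BJ)/def2-SVP throughout. At M06-2X/def2-TZVP this step's barrier is 61.1 kcal/mol, at ωB97M-V/def2-TZVP 62.4 kcal/mol: a move by +1.3 kcal/mol. The moves of 111 steps computed alike in its class have the median +0.9 kcal/mol; eight of ten of those steps lie between +0.5 kcal/mol and +1.5 kcal/mol: this step lies inside that span. Take the barrier at M06-2X/def2-TZVP of a next step computed alike and add the median of its class; the barrier at ωB97M-V/def2-TZVP should lie within 0.6 kcal/mol of that: it held in eight of ten or more of these steps. Taken as it is, this step's barrier at M06-2X/def2-TZVP misses the one at ωB97M-V/def2-TZVP by 1.3 kcal/mol; the class's median added gives a sum of 62.0 kcal/mol, 0.4 kcal/mol away: within the allowance. The 111 steps counted do not include this step.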